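Student: How high is the barrier for opening this four-membered ring, and how does the answer move when the level of theory changes?

Tutor: Let us begin with what the drawing of `[H]/N=[C:6]1\[N-:5][C@@:1](C)(O)[N@H+:2]1N` tells us. C1 carries a methyl group and a hydroxyl group, and it is bonded to two ring nitrogens, N2 and N5. N2 bears a hydrogen, an amino group and a formal positive charge. N5 has no substituent outside the ring and bears the formal negative charge. C6 closes the ring between N2 and N5 and carries an imino group outside the ring. In the product `[H]/N=[C:6](\[N:5]=[C:1](/C)O)[NH:2]N` the ring is gone: N2-C1 breaks, and C1-N5 rises to a double bond. N2 stays attached to C6 with its hydrogen and its amino group, both formal charges have disappeared, and C1 keeps its methyl and hydroxyl groups. At the saddle point the reacting atoms C1, N2, C6 and N5 form a ring of four atoms.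

Only one drawn bond has to break, and the two opposite charges cancel in the same step. What does the climb to the saddle point cost, and what is the energy between the two ends of the path? Before any energy, the convention: the level is B3LYP-D3(BJ)/def2-SVP in the gas phase and the energies are given in electronic energy, unless something else is named; a barrier is counted from the minimum at the reactant end of the path. The saddle point and the minima on both sides of it were optimised at that level, and every other level is a single point on those geometries.

For the ring opening the calculation gives a barrier of 2.1 kcal/mol in electronic energy above the minimum at the reactant end of the path at B3LYP-D3(BJ)/def2-SVP in the gas phase. Alongside it the calculation gives a reaction energy in electronic energy between the minima at the two ends of the path at B3LYP-D3(BJ)/def2-SVP in the gas phase that comes to -35.4 kcal/mol.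

What happens when the level changes? Take the closest relative by name to start with. There the calculation gives a barrier of 1.9 kcal/mol in electronic energy above the minimum at the reactant end of the path at B3LYP/def2-SVP//B3LYP-D3(BJ)/def2-SVP in the gas phase. Against the geometry's own level, going from B3LYP-D3(BJ)/def2-SVP to B3LYP/def2-SVP//B3LYP-D3(BJ)/def2-SVP, in electronic energy in the gas phase, moves the barrier, counted from the minimum at the reactant end of the path, by 0.2 kcal/mol, which counts as about the same. For the two ends of the path the calculation gives a reaction energy in electronic energy between the minima at the two ends of the path at B3LYP/def2-SVP//B3LYP-D3(BJ)/def2-SVP in the gas phase that comes to -36.2 kcal/mol.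

Then comes the remaining level, for which the calculation gives a barrier of 5.2 kcal/mol in electronic energy above the minimum at the reactant end of the path at M06-2X/def2-TZVP//B3LYP-D3(BJ)/def2-SVP in the gas phase. The ends of the path show a reaction energy in electronic energy between the minima at the two ends of the path at M06-2X/def2-TZVP//B3LYP-D3(BJ)/def2-SVP in the gas phase that comes to -33.3 kcal/mol. As for the shift you asked about, going from B3LYP-D3(BJ)/def2-SVP to M06-2X/def2-TZVP//B3LYP-D3(BJ)/def2-SVP, in electronic energy in the gas phase, raises the barrier, counted from the minimum at the reactant end of the path, by 3.1 kcal/mol.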